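The question is to follow `C=C[N:9]=[N+:2]=[N-:3].CCO[C:4](C)=[CH2:1]>>C=C[N:9]1[N:2]=[N:3][C@@:4](C)(OCC)[CH2:1]1` from the two reactants to the ring, bond by bond.

Start with the azide. N9 carries a vinyl group and is joined to N2, the nitrogen with the formal positive charge. N2 is joined in turn to N3, the terminal nitrogen with the formal negative charge. Now the alkene. C4 carries a methyl group and an ethoxy group, the ethoxy oxygen being bonded directly to C4. C1, the other alkene carbon, is a methylene end with two hydrogens and no substituent.

The two outer nitrogens of the azide chain, N9 and N3, are the atoms that the drawing joins to the alkene. N9 is bonded to C1 on the right of the arrow and N3 to C4, so the vinyl group stands on a ring nitrogen, while the methyl and ethoxy groups both stay on C4. Two bonds form, N9-C1 and N3-C4. C1-C4 drops to a single bond, and so does N9-N2. N2-N3 is drawn double on both sides of the arrow. The product holds a ring of five atoms, and the vinyl group stands outside that ring. In the product C4 bears four different groups: methyl, ethoxy, N3 and C1.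

The step drawn here, read from left to right, is a 1,3-dipolar cycloaddition of an azide to an alkene.

Energies and bond orders come next. Unless the sentence names something else, read every energy as electronic energy at B3LYP-D3(BJ)/def2-SVP in the gas phase and every barrier as measured from the complex of the two partners. Charges are IAO charges and bond orders are Wiberg bond orders in the IAO basis.

The atoms to watch are N9 and C1 on one side and N3 and C4 on the other. Where on the path does the transition state lie? The transition state comes at 42% of the stretch of the path in which the bonds change. For N9 with C1 and N3 with C4, the point at 42% of the stretch of the path in which the bonds change has an electronic energy at B3LYP-D3(BJ)/def2-SVP in the gas phase of 24.6 kcal/mol above the complex of the two partners, with 2.13 Å for N9-C1 (bond order 0.35), 2.15 Å for N3-C4 (0.33).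

How far have the two new bonds come at that saddle point? Early or late is judged here by the bond orders: on average the two forming bonds have come 36% of their way at the transition state (early under 40%, late over 60%), which makes it early; the place on the way, in per cent of the stretch, is a second measure.

How high is the barrier? The calculation finds a barrier of 24.6 kcal/mol in electronic energy above the complex of the two partners at B3LYP-D3(BJ)/def2-SVP in the gas phase. Beside it stands a barrier of 30.0 kcal/mol in electronic energy above the complex of the two partners at ωB97M-V/def2-TZVP//B3LYP-D3(BJ)/def2-SVP in the gas phase.

The path runs in one stage.

Then, for N9-C1 and N3-C4, the point at 98% of the stretch of the path in which the bonds change has an electronic energy at B3LYP-D3(BJ)/def2-SVP in the gas phase of 9.3 kcal/mol below the complex of the two partners, with 1.55 Å for N9-C1 (bond order 0.93), 1.59 Å for N3-C4 (0.87). The point at 98% of that stretch is not the path's end: its energy stands 9.6 kcal/mol above the minimum at the product end of the path. Across the step the calculation gives a reaction energy of -18.9 kcal/mol in electronic energy between the minima at the two ends of the path at B3LYP-D3(BJ)/def2-SVP in the gas phase.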